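Notes to self on this step. In `C=C[C:5]#[N+:2][O-:4]` a vinyl group sits on C5, the carbon triple-bonded to N2; N2 carries the formal plus charge and O4 the formal minus. In `O=C1CC[CH:6]=[C:9]1Br` the ring double bond joins C6 and C9: C9 holds a bromine and is bonded directly to the ketone carbon, while C6 holds one hydrogen and a ring methylene. That ketone ring is five-membered. Labelled, the step reads `C=C[C:5]#[N+:2][O-:4].O=C1CC[CH:6]=[C:9]1Br>>C=C[C:5]1=[N:2][O:4][C@:9]2(Br)C(=O)CC[C@H:6]12`. The step drawn here, read from left to right, is a 1,3-dipolar cycloaddition of a nitrile oxide to an alkene.

The one product, `C=C[C:5]1=[N:2][O:4][C@:9]2(Br)C(=O)CC[C@H:6]12`, is a bicyclic ketone with two five-membered rings sharing an edge. C5-C6 and O4-C9 are the new bonds, and the new ring runs C5, N2, O4, C9, C6. No bond is gone outright. C6-C9 drops to a single bond and is the shared edge. C5-N2, triple on the reactant side, is drawn double on the product side, and the formal charges on N2 and O4 are absent there. C9 is bonded to O4, bromine, the ketone carbon and C6, and C6 to C5, C9, the ring methylene and its hydrogen. The drawing gives both C6 and C9 a defined configuration.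

Each reaction energy is taken between the separate, relaxed molecules of the two sides; the two levels differ in how the energy is computed, not in the structures: the geometries are those of B3LYP-D3(BJ)/def2-SVP; electronic energies in the gas phase are used throughout. This step's reaction energy is -39.9 kcal/mol at M06-2X/def2-TZVP and -44.9 kcal/mol at ωB97M-V/def2-TZVP: a shift of -5.0 kcal/mol. Within the class, over 1,539 counted steps, shifts run from -5.1 kcal/mol to -3.3 kcal/mol in eight cases of ten, with a median of -4.3 kcal/mol; this step is among those counted and lies inside that span. With a further step of this class in hand, the reaction energy at ωB97M-V/def2-TZVP is estimated as the one at M06-2X/def2-TZVP less 4.3 kcal/mol; 1.0 kcal/mol is the margin, as far as that span reaches from the median; the margin is on the shift between the two levels alone, not on how accurate either level is. On this step: -39.9 kcal/mol less 4.3 kcal/mol gives -44.2 kcal/mol; the calculation at ωB97M-V/def2-TZVP has -44.9 kcal/mol; the two values lie 0.7 kcal/mol apart, inside the margin.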